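For the step `c1nc(cn1-c1cc(ncn1)NC(=S)NCC)C[N:4](CC#C)CC.[Br:9][CH2:8]c1ccc(F)cc1>>C#CC[N@+:4](CC)(Cc1cn(-c2cc(NC(=S)NCC)ncn2)cn1)[CH2:8]c1ccc(F)cc1.[Br-:9]`, what are the lengths and bond orders of N4-C8 and C8-Br9 at the transition state, and what is the barrier?

N4 is a tertiary amine nitrogen carrying an ethyl group, a propargyl group and a methylene group joined to an imidazole ring. That ring bears a pyrimidine ring on one of its nitrogens, and the pyrimidine carries an ethyl thiourea group. C8 is a methylene carbon bonded to Br9 and to a para-fluorophenyl ring. Two bonds change: N4-C8 forms and C8-Br9 breaks. In the product N4 bears four carbon groups and a positive formal charge, beside a bromide ion. The step is a displacement of halide from an alkyl halide by a tertiary amine.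

The forecaster reasoned that the developing separation of charge should cost energy. It reasoned that the benzylic carbon, the weak carbon-bromine bond and the good leaving group should lower the barrier. It also reasoned that the three groups on the nitrogen should cost some energy. The forecaster pictured a late transition state with a strongly stretched carbon-bromine bond and a fairly advanced N4-C8 bond.

As reference lengths, the calculation yields C8-Br9 measuring 1.97 Å in the path's first minimum and N4-C8 measuring 1.53 Å at the path's end. The optimised structure of the saddle point has 1.96 Å for N4-C8 and 2.62 Å for C8-Br9 at the saddle. The guess of 2.05 Å for N4-C8 was 0.09 Å too long. On the breaking bond, the forecast of 2.50 Å for C8-Br9 turned out 0.12 Å too short.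

GFN2-xTB provided the Wiberg bond orders and the charges. The same structure has an N4-C8 bond order of 0.38 at the saddle and a C8-Br9 bond order of 0.42. Which molecule supplies the electrons? The substrate has given up charge at the saddle point, and the fluorobenzyl bromide has taken up charge at the saddle point.

How high is the barrier? Both energies and geometries come from a neural network potential, OrbMol v2. Barriers count from the complex of the two partners, as gas-phase electronic energy, unless said otherwise. In the calculation this step has a barrier that comes to 26.0 kcal/mol. The blind guess of 20.0 kcal/mol for the barrier proved 6.0 kcal/mol too low. A single initial conformer lies behind the barrier. The potential approximates ωB97M-V in def2-TZVPD.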